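`CC(=O)[N-:3][N+:8](C)=[CH2:9].CC(=O)N[CH:7]=[CH2:5]`

To reach the product, C9-C5 forms and N3-C7 forms. In the same step C9-N8 drops to a single bond and C5-C7 drops to a single bond. One molecule is `[CH2:9]=[N+:8](C)[N-:3]C(C)=O`: the methylene end C9 is doubly bonded to N8, which carries a methyl group and a positive charge, and N8 is joined to N3, which carries an acetyl group and a negative charge. The other molecule is `[CH2:5]=[CH:7]NC(C)=O`, with a double bond between C5 and C7, and the amide nitrogen on C7. The product `CC(=O)N[C@@H:7]1[CH2:5][CH2:9][N:8](C)[N:3]1C(C)=O` has a five-membered ring made of C7, N3, N8, C9 and C5.

The saddle point, which has the exo shape, and the minima on both sides were optimised at B3LYP-D3(BJ)/def2-SVP. Every other level here is a single point on those geometries. How high is the barrier for this step, what is the reaction energy, and how far do those numbers differ from level to level?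

What follows is electronic energy at B3LYP-D3(BJ)/def2-SVP in the gas phase wherever nothing else is named, with each barrier counted from the separated molecules. The calculation gives a barrier in electronic energy above the separated molecules at B3LYP-D3(BJ)/def2-SVP in the gas phase that comes to 1.3 kcal/mol. For the reaction as a whole, the optimised structures give a -47.1 kcal/mol reaction energy in electronic energy between the separate, relaxed molecules of the two sides at B3LYP-D3(BJ)/def2-SVP in the gas phase.

Now swap the basis set and keep the method. On those geometries the step has a barrier in electronic energy above the separated molecules at B3LYP-D3(BJ)/6-31G(d)//B3LYP-D3(BJ)/def2-SVP in the gas phase that comes to 0.8 kcal/mol. The two sides of the reaction are then separated by a -47.3 kcal/mol reaction energy in electronic energy between the separate, relaxed molecules of the two sides at B3LYP-D3(BJ)/6-31G(d)//B3LYP-D3(BJ)/def2-SVP in the gas phase. Set against B3LYP-D3(BJ)/def2-SVP, B3LYP-D3(BJ)/6-31G(d)//B3LYP-D3(BJ)/def2-SVP moves the barrier, counted from the separated molecules, by 0.5 kcal/mol, which counts as about the same, both in electronic energy in the gas phase.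

Staying on that basis set, we change the method. The saddle point now has a barrier in electronic energy above the separated molecules at M06-2X/6-31G(d)//B3LYP-D3(BJ)/def2-SVP in the gas phase that comes to 4.1 kcal/mol. The same single points yield a -54.1 kcal/mol reaction energy in electronic energy between the separate, relaxed molecules of the two sides at M06-2X/6-31G(d)//B3LYP-D3(BJ)/def2-SVP in the gas phase. Set against B3LYP-D3(BJ)/def2-SVP, M06-2X/6-31G(d)//B3LYP-D3(BJ)/def2-SVP raises the barrier, counted from the separated molecules, by 2.8 kcal/mol, both in electronic energy in the gas phase.

The next method comes with two basis sets, and we start from the one used for the geometries. Here the step has a barrier in electronic energy above the separated molecules at PBE0-D3(BJ)/def2-SVP//B3LYP-D3(BJ)/def2-SVP in the gas phase that comes to 1.6 kcal/mol. Its two sides show a -55.6 kcal/mol reaction energy in electronic energy between the separate, relaxed molecules of the two sides at PBE0-D3(BJ)/def2-SVP//B3LYP-D3(BJ)/def2-SVP in the gas phase. Set against B3LYP-D3(BJ)/def2-SVP, PBE0-D3(BJ)/def2-SVP//B3LYP-D3(BJ)/def2-SVP moves the barrier, counted from the separated molecules, by 0.3 kcal/mol, which counts as about the same, both in electronic energy in the gas phase.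

On the second basis set, the same method returns a barrier in electronic energy above the separated molecules at PBE0-D3(BJ)/def2-TZVP//B3LYP-D3(BJ)/def2-SVP in the gas phase that comes to 5.1 kcal/mol. The reaction comes out with a -48.4 kcal/mol reaction energy in electronic energy between the separate, relaxed molecules of the two sides at PBE0-D3(BJ)/def2-TZVP//B3LYP-D3(BJ)/def2-SVP in the gas phase. Set against B3LYP-D3(BJ)/def2-SVP, PBE0-D3(BJ)/def2-TZVP//B3LYP-D3(BJ)/def2-SVP raises the barrier, counted from the separated molecules, by 3.8 kcal/mol, both in electronic energy in the gas phase.

One method remains, again on the basis set of the geometries. On the same geometries the step comes out with a barrier in electronic energy above the separated molecules at ωB97X-D/def2-SVP//B3LYP-D3(BJ)/def2-SVP in the gas phase that comes to 4.7 kcal/mol. The two sides show a -55.6 kcal/mol reaction energy in electronic energy between the separate, relaxed molecules of the two sides at ωB97X-D/def2-SVP//B3LYP-D3(BJ)/def2-SVP in the gas phase. Set against B3LYP-D3(BJ)/def2-SVP, ωB97X-D/def2-SVP//B3LYP-D3(BJ)/def2-SVP raises the barrier, counted from the separated molecules, by 3.4 kcal/mol, both in electronic energy in the gas phase.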